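I start with the bonds in `N#C[C:2]#[C:9][CH2:7][B:3]1OCCO1.[CH2:8]=[O:5]>>N#C[C:2](=[C:9]=[CH2:7])[CH2:8][O:5][B:3]1OCCO1`: C2-C8 and B3-O5 have to form, and C7-B3 has to break. As drawn, from left to right, this step is a propargylboration of an aldehyde, in which the far end of the triple bond takes the carbonyl carbon over a ring of six. Partner A is `N#C[C:2]#[C:9][CH2:7][B:3]1OCCO1`, which bears C2, B3, C7 and C9, and partner B is `[CH2:8]=[O:5]`, which bears O5 and C8.

I read the rest off the drawing. C7 is the methylene carbon that holds boron, and C9 links it to the triple bond. The cyano group sits on C2. B3 stands in a five-membered ring with two oxygens. C2-C9 is drawn triple on the left and double on the right. C9-C7 rises to a double bond. O5-C8 drops to a single bond. That is a lot of bonding to reorganise in one elementary step, and I have three questions. How far has each bond come at the saddle point? Does one of them move ahead of the others? Which partner gives up electrons on the way there?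

I fix my terms now: charges are IAO charges and bond orders are Wiberg bond orders in the IAO basis, at B3LYP-D3(BJ)/def2-SVP.

Now I walk to the saddle point. The optimised structure has lengths of 2.24 Å for C2-C8 and 1.52 Å for B3-O5 and 1.79 Å for C7-B3 at the transition state. Its bond orders are a C2-C8 bond order of 0.28, a B3-O5 bond order of 0.72 and a C7-B3 bond order of 0.59. I take the boron-oxygen contact next: B3-O5 has made 63% of its change in bond order. Then the two bonds at carbon: C2-C8 has made 29% of its change in bond order, and C7-B3 has made 35% of its change in bond order.

What about the sequence along the path? Along the path C2-C8 lags behind B3-O5, and along the path C7-B3 and C2-C8 change together. The path runs in one stage. Where between the two ends does the saddle point lie? On average the three forming and breaking bonds stand at 43% of their change in bond order at the transition state, and this is a central transition state.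

On to the electrons. Partner B has given up 0.14 e of charge at the transition state, and partner A has taken up 0.14 e of charge at the transition state. On O5 I compare a charge of -0.35 e on O5 at the reactant end of the path with a charge of -0.28 e on O5 at the transition state.

Now the height of the pass. What follows is electronic energy at ωB97M-V/def2-TZVP on geometries from B3LYP-D3(BJ)/def2-SVP in the gas phase, with each barrier counted from the separated molecules, wherever nothing else is named. The climb comes out as a 6.0 kcal/mol barrier in electronic energy above the separated molecules at ωB97M-V/def2-TZVP//B3LYP-D3(BJ)/def2-SVP in the gas phase. And where does the step end? It ends with a reaction energy that comes to -44.8 kcal/mol in electronic energy between the separate, relaxed molecules of the two sides at ωB97M-V/def2-TZVP//B3LYP-D3(BJ)/def2-SVP in the gas phase.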